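`COC(=O)O[C@H]1C[C@@H:5]2[CH:3]=[C:9](C(=O)OC)[C@H:1]1[O:4][C:8]2=O`

C9 carries a methyl ester group and is joined by a double bond to C3. C1, next to C9, bears the ring oxygen O4 and is also bonded to the ring carbon that holds the methyl carbonate group. C5 is bonded to C3, to a ring methylene group and to the carbonyl carbon C8. The reactant is built on a six-membered carbon ring. A lactone bridge joins C1 to C5 through O4 and C8. The reaction as drawn is `COC(=O)O[C@H]1C[C@@H:5]2[CH:3]=[C:9](C(=O)OC)[C@H:1]1[O:4][C:8]2=O>>COC(=O)O[C@H]1C[CH:5]=[CH:3][C:9](C(=O)OC)=[CH:1]1.O=[C:8]=[O:4]`.

The step drawn here, read from left to right, is a retro-Diels-Alder loss of carbon dioxide from the bicyclic adduct of a 2-pyrone and an alkene.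

Two bonds break, C5-C8 and C1-O4. C3-C9 drops to a single bond, while C5-C3 and C9-C1 each rise to a double bond. O4-C8 rises to a double bond in the carbon dioxide.

From these structures the forecaster reasoned that the two breaking bonds would differ. It expected C1-O4 to lengthen first because the departing oxygen should stabilise charge and the pi character developing at C1 should be conjugated with the ester group on C9. The less polar C5-C8 would then follow once the molecule had begun to open. The forecaster pictured a single stage with no intermediate because a partly opened species should have no reason to be a minimum. The forecaster judged the height of the barrier from the heating that such a loss of carbon dioxide should need. It concluded that a limited gain in energy should place the transition state in the central region.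

For the energies along the path, barriers are counted from the minimum at the reactant end of the path; unless something else is named they are given in electronic energy, in the gas phase, at B3LYP-D3(BJ)/def2-SVP. For the bonds, the charges are IAO charges and the bond orders are of Wiberg's kind, in the IAO basis.

Where does the transition state lie? The transition state comes at 51% of the stretch of the path in which the bonds change. The bonds to look at there are C5-C8 and C1-O4: 51% into the stretch of the path in which the bonds change, the electronic energy at B3LYP-D3(BJ)/def2-SVP in the gas phase stands at 32.8 kcal/mol above the minimum at the reactant end of the path; C5-C8 is 1.86 Å long (bond order 0.52), C1-O4 is 2.10 Å long (0.30). The blind forecast that the transition state would be central holds: judged by how far the bond changes have come at the transition state, 56% on average (under 40% early, over 60% late), the transition state is central; the per cent of the stretch says where it lies on the way, which is another measure. As to the course of the path, the blind forecast that the path would run in one stage holds: the path has a single stage.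

Do C1-O4 and C5-C8 change together or one after the other? At the transition state, C1-O4 is further along than C5-C8. C1-O4 is half changed at 40% of the stretch of the path in which the bonds change, and C5-C8 is half changed at 55% of that stretch. The blind forecast that C1-O4 would change before C5-C8 along the path has the numbers leaning in its favour: they put C1-O4 ahead, though not by enough on every measure for a firm call.

How high is the climb? The calculation places it at a barrier in electronic energy above the minimum at the reactant end of the path at ωB97M-V/def2-TZVP//B3LYP-D3(BJ)/def2-SVP in the gas phase that comes to 39.4 kcal/mol. The path itself has a barrier in electronic energy above the minimum at the reactant end of the path at B3LYP-D3(BJ)/def2-SVP in the gas phase that comes to 32.8 kcal/mol. The blind forecast of 31.0 kcal/mol for the barrier in electronic energy above the minimum at the reactant end of the path at B3LYP-D3(BJ)/def2-SVP in the gas phase lies 1.8 kcal/mol under the calculated value and counts as a hit.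

Return then to C5-C8 and C1-O4: 98% into the stretch of the path in which the bonds change, the electronic energy at B3LYP-D3(BJ)/def2-SVP in the gas phase stands at 12.4 kcal/mol above the minimum at the reactant end of the path; C5-C8 is 2.42 Å long (bond order 0.07), C1-O4 is 2.40 Å long (0.03). At 98% of that stretch the path is not yet at its end: the energy there lies 23.6 kcal/mol above the minimum at the product end of the path. The step has a reaction energy of -11.2 kcal/mol in electronic energy between the minima at the two ends of the path at B3LYP-D3(BJ)/def2-SVP in the gas phase.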